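`N#C[C:5]1=[CH:6]C[CH:3]=[CH:1]1.C[CH:4]=[O:2]>>C[C@@H:4]1[C@@H:6]2C[C@@H:3]([CH:1]=[C:5]2C#N)[O:2]1`

`N#C[C:5]1=[CH:6]C[CH:3]=[CH:1]1.FC(F)(F)[CH:4]=[O:2]>>N#C[C:5]1=[CH:1][C@H:3]2C[C@@H:6]1[C@H:4](C(F)(F)F)[O:2]2`

Taken from left to right as drawn, the one reaction is a hetero-Diels-Alder reaction of a diene with a heterodienophile and so is the other.

One group separates the two reactions: the methyl member carries a methyl group on C4, and the trifluoromethyl member carries a trifluoromethyl group on C4. In each member the left-hand side holds two molecules. One of them appears in both members: a five-membered carbon ring with a cyano group on C5 and with double bonds C6-C5 and C1-C3, joined by the single bond C5-C1, while a methylene carbon links C6 and C3. The other molecule is an aldehyde, with C4 doubly bonded to O2 and bearing the varied group. The right-hand side of each member holds one bicyclic molecule. It has two bonds that the left-hand side lacks, C6-C4 and C3-O2. No bond is gone outright. C6-C5 drops to a single bond, C1-C3 drops to a single bond, C4-O2 drops to a single bond, and C5-C1 rises to a double bond. A ring of six atoms runs through C6, C4, O2, C3, C1 and C5, and the methylene carbon bridges C6 and C3 across it. The varied group stands directly on C4, an atom whose bonds change, on each side: on the left C4 is the carbonyl carbon, on the right a ring carbon bonded to C6 and O2.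

The reaction energies compared are electronic ones, for the gas phase; structures are not part of the comparison: reactants and products are those optimised at B3LYP-D3(BJ)/def2-SVP for both levels; lower means more negative or less positive, and a lower member is named only where the two differ by more than 1.0 kcal/mol; one definition serves both members: right-hand side less left-hand side, taken between the separate, relaxed molecules of the two sides. Taken at B3LYP-D3(BJ)/def2-SVP, the reaction energy is -9.4 kcal/mol in the methyl member's case and -18.6 kcal/mol in the trifluoromethyl member's; the difference comes to 9.2 kcal/mol, and the lower value belongs to the trifluoromethyl member. The methyl member's reaction energy at B3LYP-D3(BJ)/def2-TZVP amounts to -3.4 kcal/mol, the trifluoromethyl member's to -11.2 kcal/mol; the trifluoromethyl member's reaction energy is the lower of the two, by 7.8 kcal/mol. Run the trifluoromethyl member's reaction forwards and the methyl member's backwards, on paper: the energy of that exchange is the trifluoromethyl member's reaction energy less the methyl member's. Between B3LYP-D3(BJ)/def2-SVP and B3LYP-D3(BJ)/def2-TZVP the shifts in reaction energy are +6.0 kcal/mol for the methyl member, +7.4 kcal/mol for the trifluoromethyl member; with its sign, the difference is -9.2 kcal/mol before and -7.8 kcal/mol after the change, 1.4 kcal/mol apart. From 530 reactions of this class 527 pairs were formed and counted: this change of level shifts a reaction energy by 6.7 kcal/mol and the difference within a pair by 0.4 kcal/mol, median sizes; in eight pairs out of ten the difference changes by at most 1.0 kcal/mol; for the 381 pairs that can be ranked at B3LYP-D3(BJ)/def2-SVP, the ranking at B3LYP-D3(BJ)/def2-TZVP is the same in 360, reversed in 2 and too close to call in 19; this pair was itself counted. In the case of one more pair from this class, take the difference at B3LYP-D3(BJ)/def2-TZVP to be its value at B3LYP-D3(BJ)/def2-SVP: within 1.0 kcal/mol of that value eight times out of ten; the ranking is kept in 360 of 381 ranked pairs; single reaction energies are shifted at least twice as much, 6.7 kcal/mol against 0.4 kcal/mol in the median; what is measured is the change of level, not the error of either level. This pair's own difference changes by 1.4 kcal/mol between the two settings, outside the rule's 1.0 kcal/mol; the ranking is the same both times: the trifluoromethyl member lies lower at B3LYP-D3(BJ)/def2-SVP and at B3LYP-D3(BJ)/def2-TZVP.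

How often such an estimate holds was counted on some computed cases of the class; for further cases it may hold less often.

B3LYP-D3(BJ)/def2-TZVP puts the reaction energies too high: on the same geometries ωB97M-V/def2-TZVP gives -11.2 kcal/mol for the methyl member and -19.4 kcal/mol for the trifluoromethyl member.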